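What the forecaster could see: the structures, the bonds that change, the level, the medium and what was asked. It could see no number of the calculation.

The step as drawn: `C1(COC(c2ccccc2)=O)=C[C@H:2]([C@H:8](O)[C@H]([C@H]1OC(C)=O)OC(c1ccccc1)=O)[O:1][C:6](=[O:9])C>>[OH:9][C:6](=[O:1])C.c1cc(C(=O)OCC2[C@@H]([C@@H]([C:8](=[CH:2]C=2)O)OC(=O)c2ccccc2)OC(C)=O)ccc1`. This is a loss of acetic acid from an acetate.

Reading the drawing first. The reactant has a ring of six carbons with one ring double bond, and it bears two acetate groups, a benzoate group, a benzoyloxymethyl group and one hydroxyl group. C2 carries one acetate through O1, with C6 as the carbonyl carbon and O9 as the carbonyl oxygen. C8, the ring neighbour of C2, carries the hydroxyl group and H8. C2 is also bonded to a carbon of the ring double bond. As drawn, O9-H8 forms, and O1-C2 and C8-H8 break. C6-O9 turns into a single bond, C6-O1 becomes double, and C2-C8 turns into a double bond. One product is acetic acid; the other keeps the ring, now with two double bonds.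

The forecaster pictured O9 taking H8 from C8 during the loss of O1 from C2. It reasoned that the carbon-oxygen bond would stretch well ahead of the hydrogen transfer. It expected carbocation character on C2 and partial negative charge on the acetate. The forecaster reasoned that allylic C2 would spread the positive charge into the ring alkene. It thought that the other ester groups would disfavour cationic character a little. For the height, the forecaster reasoned from a simple secondary alkyl acetate in the gas phase. It argued that allylic activation and the new conjugated diene should bring the barrier below that reference. It also thought that the cyclic transition state would lose little entropy. For the hydrogen, the forecaster expected a place between carbon and oxygen. It reasoned that an acetate made quite basic by the carbon-oxygen cleavage should push the transfer forward. It also reasoned that the allylic cation character should keep the transfer somewhat early. From these two arguments the forecaster inferred one length for C8-H8 and one for O9-H8.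

Now the energies: gas-phase free energy (1 atm, 298 K, low modes after Grimme) is meant, measured from the minimum at the start of the path. The origin of the energies and geometries is OrbMol v2, a neural network potential. The potential stands in for ωB97M-V with def2-TZVPD. Each electronic energy includes a correction from a small network trained on similar steps at the potential's target DFT level.

Overall the computation finds a -4.4 kcal/mol reaction energy between the minima at either end, the products staying together as one complex. For the climb it gives a barrier that comes to 40.8 kcal/mol, and the blind forecast of 38.0 kcal/mol for the barrier came out 2.8 kcal/mol too low. The barrier is that of one initial conformer.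

On to the bonds: bond orders are of Wiberg's kind, computed with GFN2-xTB. Around H8 and O1 the saddle point has O9-H8 with a bond order of 0.34 at the transition state, O1-C2 with a bond order of 0.29 and C8-H8 with a bond order of 0.47. Around the acetate carbon sit C6-O9 with a bond order of 1.40 and C6-O1 with a bond order of 1.49. The ring itself shows C2-C8 with a bond order of 1.30.

Then the lengths. The reactant has an O1-C2 separation of 1.44 Å in the path's first minimum and C8-H8 at 1.09 Å at the reactant end for the two bonds that break. The acetic acid product carries O9-H8 measuring 0.97 Å at the path's product end. The optimised transition state has O1-C2 of length 2.05 Å. Toward the acid's oxygen lies O9-H8 at 1.34 Å at the saddle point, and the forecast of 1.34 Å for O9-H8 proved right to the printed digit. On the carbon side sits C8-H8 at 1.29 Å at the saddle point, and the guess of 1.30 Å for C8-H8 was 0.01 Å too long. The thermal terms were taken from the uncorrected potential.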